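Read as drawn, `C[C:8](C)=[CH2:2].C[N:9](N)[C:7](=O)O>>C[C:8](C)([CH2:2][C:7](=O)O)[N:9](C)N` puts two methyl groups on C8 of isobutene, whose other alkene carbon, C2, is a methylene end with two hydrogens, while in the second molecule N9 carries a methyl group and an amino group and is bonded to C7, the carbon of a carboxyl group with one doubly bonded oxygen and one hydroxyl oxygen. A class here gathers steps in which the same bonds change; in this step a carbon-carbon bond forms, a carbon-nitrogen bond forms, a carbon-nitrogen bond breaks and a carbon-carbon double bond becomes a single bond; its fellow members are steps that start from two molecules, from a public data set, recomputed here. The class takes in which changing bonds share an atom and leaves out all else in a structure; in size the members go up to 10 non-hydrogen atoms. The second molecule is a carbamic acid, and its nitrogen N9 is joined directly to a further nitrogen, the one of the amino group. The double bond C8-C2 of isobutene is the reacting site on one side, and the single bond N9-C7 is the reacting site on the other. Between these four atoms, the carbon-nitrogen bond N9-C7 breaks. C7-C2 forms, which joins the carboxyl carbon to the methylene end of the alkene. N9-C8 forms, which joins the nitrogen to the carbon with the two methyl groups. C8-C2 drops to a single bond. At the saddle point the reacting atoms C2, C7, N9 and C8 form a ring of four atoms. The two molecules give one product, `C[N:9](N)[C:8](C)(C)[CH2:2][C:7](=O)O`, with no atom lost. New in it are the bonds C7-C2 and N9-C8: C8 now bears two methyl groups, C2 and N9, and no hydrogen; C2 bears two hydrogens, C8 and C7; N9 bears its methyl group, its amino group and C8; C7 bears its two oxygens and C2. The two barriers told here count from the separated molecules; in this class two molecules meet at the saddle point; all at B3LYP-D3(BJ)/def2-SVP in the gas phase, the geometries and harmonic frequencies too. The energy that vibrations keep at absolute zero, the zero-point energy, differs between starting point and saddle point: that difference is added to the electronic barrier. This step's barrier goes from 51.5 kcal/mol in electronic energy to 51.8 kcal/mol with zero-point energy: by +0.3 kcal/mol. 210 steps of the class are counted: their median correction is +1.1 kcal/mol, and four of five run from +0.3 kcal/mol to +1.9 kcal/mol; this step's correction lies at the lower end of that range. Adding 1.1 kcal/mol to the electronic barrier of each of these steps gave the one with zero-point energy to within 0.8 kcal/mol in at least four cases in five: the margin to keep. For this step the sum is 52.6 kcal/mol, the computed barrier 51.8 kcal/mol: a gap of 0.8 kcal/mol, inside the margin.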